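`C[O:1][N:5](N)/[N:6]=[CH:8]/N`

Four atoms, O1, N5, N6 and C8, make up the ring in which the bonds change at the saddle point. In the reactant `C[O:1][N:5](N)/[N:6]=[CH:8]/N` the methoxy oxygen O1 is bonded to N5, N5 carries an amino group and a single bond to N6, and N6 is doubly bonded to C8, which bears a hydrogen and an amino group of its own. In the product `C[O:1][CH:8](N)/[N:6]=[N:5]/N` the methoxy group stands on C8. The step is thus a shift of the methoxy group along a chain of three atoms: N5-O1 breaks and C8-O1 forms. Along with it, C8-N6 drops to a single bond and N5-N6 rises to a double bond, so the double bond changes its place in the chain.

The saddle point and the minima on both sides of it were optimised at B3LYP-D3(BJ)/def2-SVP; the other levels enter as single points on these geometries. Two questions are open. How high is the barrier for passing the methoxy group across this ring? And how does that number differ among the levels applied to this saddle point?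

As to the convention, what follows is electronic energy at B3LYP-D3(BJ)/def2-SVP in the gas phase wherever nothing else is named, with each barrier counted from the minimum at the reactant end of the path. The shifts are taken before the barriers themselves. For the level with the same basis set, set against B3LYP-D3(BJ)/def2-SVP, B3LYP/def2-SVP//B3LYP-D3(BJ)/def2-SVP moves the barrier, counted from the minimum at the reactant end of the path, by 0.9 kcal/mol, which counts as about the same, both in electronic energy in the gas phase. For the remaining level, set against B3LYP-D3(BJ)/def2-SVP, ωB97M-V/def2-TZVP//B3LYP-D3(BJ)/def2-SVP raises the barrier, counted from the minimum at the reactant end of the path, by 8.2 kcal/mol, both in electronic energy in the gas phase. As for the barriers in that order of levels, on the geometries optimised at B3LYP-D3(BJ)/def2-SVP, the saddle point's and those of the minima on both sides, the barrier in electronic energy above the minimum at the reactant end of the path in the gas phase comes to 14.2 kcal/mol at B3LYP-D3(BJ)/def2-SVP, 15.1 kcal/mol at B3LYP/def2-SVP and 22.4 kcal/mol at ωB97M-V/def2-TZVP.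

What of the energy between the two minima? At the geometry's own level the calculation finds a -35.1 kcal/mol reaction energy in electronic energy between the minima at the two ends of the path at B3LYP-D3(BJ)/def2-SVP in the gas phase. The single points yield a -35.2 kcal/mol reaction energy in electronic energy between the minima at the two ends of the path at B3LYP/def2-SVP//B3LYP-D3(BJ)/def2-SVP in the gas phase and a -34.8 kcal/mol reaction energy in electronic energy between the minima at the two ends of the path at ωB97M-V/def2-TZVP//B3LYP-D3(BJ)/def2-SVP in the gas phase.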